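`F[B-:8](F)([CH2:7][CH:9]=[CH2:5])[N+:1](Cc1ccncc1)=[CH2:6]`

How high is the barrier for joining the terminal alkene carbon C5 to the methylene carbon C6 while C7 parts from boron, and where between reactant and product does the saddle point stand?

The step as drawn is `F[B-:8](F)([CH2:7][CH:9]=[CH2:5])[N+:1](Cc1ccncc1)=[CH2:6]>>F[B:8](F)[N:1](Cc1ccncc1)[CH2:6][CH2:5][CH:9]=[CH2:7]`. As drawn, from left to right, this step is a transfer of the allyl group from boron to the imine carbon within the adduct of an allylborane with an imine, over a ring of six, giving an aminoborane.

Start with the reactant. Boron B8 carries two fluorines and a formal negative charge, and it is bonded to N1 and to C7, one end of the allyl chain C7, C9, C5. Nitrogen N1 carries a formal positive charge, a pyridylmethyl group and a double bond to C6, a methylene end. The product keeps B8 on N1, and both lose their formal charges.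

Now the bonds. C5-C6 forms and C7-B8 breaks. Alongside them, C5-C9 drops to a single bond, C9-C7 rises to a double bond and N1-C6 drops to a single bond. For what follows, the charges are IAO charges and the bond orders are of Wiberg's kind, in the IAO basis, at B3LYP-D3(BJ)/def2-SVP.

How long are the two reacting bonds at the saddle point, how far has each come, and what do the neighbouring bonds and the two carbons that meet look like there?

At the transition state the reacting atoms form a ring of six atoms, in the shape of a chair. The optimised structure has C5-C6 at 2.12 Å and C7-B8 at 1.78 Å at the transition state. For scale, the breaking bond starts from a C7-B8 distance of 1.63 Å at the reactant end of the path, and the forming bond ends at a C5-C6 distance of 1.54 Å at the product end of the path. In bond order, C5-C6 stands at 40% of its change in bond order at the transition state, and C7-B8 stands at 27% of its change in bond order. The two forming and breaking bonds have made 34% of their change in bond order on average.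

Along the allyl chain the saddle point has C9-C7 with a bond order of 1.28 and C5-C9 with a bond order of 1.49. Around nitrogen it has N1-C6 with a bond order of 1.43 and B8-N1 with a bond order of 0.85.

At the methylene end the calculation has -0.05 e on C6 at the reactant end of the path and -0.09 e on C6 at the transition state. At the alkene end it has -0.33 e on C5 at the reactant end of the path and -0.31 e on C5 at the transition state.

Where does this place the saddle point? The saddle point is early, and the path has a single stage.

What remains is the height of the climb and the end of the step. Here the level is ωB97X-D/def2-SVP//B3LYP-D3(BJ)/def2-SVP in the gas phase, energies are told in electronic energy and a barrier is measured from the reactant at its lowest located minimum, save where something else is named. The calculation gives a 6.9 kcal/mol barrier at ωB97X-D/def2-SVP//B3LYP-D3(BJ)/def2-SVP in the gas phase, in electronic energy, above the reactant at its lowest located minimum. The step as a whole has a -28.2 kcal/mol reaction energy at ωB97X-D/def2-SVP//B3LYP-D3(BJ)/def2-SVP in the gas phase, in electronic energy, between the reactant and the product, each at its lowest located minimum.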